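`C[S@:3](=O)[O:9][CH2:8][C:2](c1ncco1)=[CH2:6]`

Reacting atoms as drawn, left side: S3 carries a methyl group and an oxo oxygen besides O9, and O9 ties it to the methylene carbon C8; next door to C8 sits C2, which bears an oxazole ring, joined through the ring carbon between nitrogen and oxygen, and a double bond to the methylene end C6. The step as drawn: `C[S@:3](=O)[O:9][CH2:8][C:2](c1ncco1)=[CH2:6]>>C[S@@:3](=O)([CH2:6][C:2](c1ncco1)=[CH2:8])=[O:9]`. As drawn, from left to right, this step is a [2,3] rearrangement of an allyl sulfinate to an allyl sulfone. The left-hand molecule is an allyl sulfinate: the sulfur group is tied to the allyl chain through oxygen, at C8. The right-hand molecule is an allyl sulfone: the sulfur group is tied to the allyl chain through carbon, at C6, and S3 has four neighbours, the methyl carbon, two oxo oxygens and C6. New on the product side is C6-S3; gone is C8-O9. In the drawing, C6-C2 drops to a single bond, C2-C8 rises to a double bond, and O9-S3 rises to a double bond. On the right, C8 is the methylene end of the alkene, with two hydrogens; C6 is a methylene carbon between C2 and S3; O9 is an oxo oxygen, one of two on S3. The two levels differ in how the energy is computed, not in the structures: the geometries are those of B3LYP-D3(BJ)/def2-SVP; a reaction energy is the difference between the reactant and the product, each at its lowest located minimum; the energies are electronic, in the gas phase. This step's reaction energy is -12.5 kcal/mol at M06-2X/def2-TZVP and -14.1 kcal/mol at ωB97M-V/def2-TZVP; that is a shift of -1.6 kcal/mol. For this class (97 counted steps), the shift has a median of -2.1 kcal/mol, eight of ten from -2.4 kcal/mol to -1.8 kcal/mol; among those counted, this step lies over that span. As to a further step of the class, take 2.1 kcal/mol off its reaction energy at M06-2X/def2-TZVP to estimate the one at ωB97M-V/def2-TZVP, allowing 0.3 kcal/mol (how far that span reaches from its median); it is the shift's spread that the margin measures: how near either level comes to the true value is another matter. On this step: -12.5 kcal/mol less 2.1 kcal/mol gives -14.6 kcal/mol; the value computed at ωB97M-V/def2-TZVP is -14.1 kcal/mol; the difference, 0.5 kcal/mol, is outside the margin.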